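The discussion begins at the reactant end of the path, with the step as drawn: `O=C1CC[N+:3](=[CH2:8])[N-:7]1.C[C:9]#[C:6]c1ccc(Cl)cc1>>C[C:9]1=[C:6](c2ccc(Cl)cc2)[N:7]2C(=O)CC[N:3]2[CH2:8]1`. As drawn, from left to right, this step is a 1,3-dipolar cycloaddition of an azomethine imine to an alkyne.

The cyclic partner is a five-membered ring made of two adjacent nitrogens, a carbonyl carbon and two methylene carbons. Its nitrogen N3 carries the formal positive charge and a double bond to the exocyclic methylene carbon C8, while N7 carries the formal negative charge and is bonded to the carbonyl carbon. The alkyne has two different ends: C9 bears a methyl group and C6 bears a chlorophenyl ring. The drawing pairs these ends with the two termini of the other partner, C9 with C8 and C6 with N7. Two bonds form, C8-C9 and N7-C6. C8-N3 drops to a single bond, and C9-C6, triple in the alkyne, is double in the product as drawn. The formal charges on N3 and N7 are gone from the product as drawn. The product as drawn holds two five-membered rings that share both nitrogens.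

In what follows, the level is B3LYP-D3(BJ)/def2-SVP in the gas phase, the energies are given in electronic energy and a barrier is counted from the complex of the two partners, unless something else is named. As for the language of bonds, by bond order is meant the Wiberg bond order in the IAO basis, by charge the IAO charge.

The atoms to look at on the reactant side of the transition state are C8 and C9, and with them N7 and C6. At 25% of the stretch of the path in which the bonds change, the electronic energy at B3LYP-D3(BJ)/def2-SVP in the gas phase is 16.0 kcal/mol above the complex of the two partners, with C8-C9 at 2.20 Å (bond order 0.29), N7-C6 at 2.53 Å (0.14).

Where does the transition state lie? The transition state comes at 30% of the stretch of the path in which the bonds change. How high does it stand? The calculation gives a 16.3 kcal/mol barrier in electronic energy above the complex of the two partners at B3LYP-D3(BJ)/def2-SVP in the gas phase. Beside it stands a 20.1 kcal/mol barrier in electronic energy above the complex of the two partners at ωB97M-V/def2-TZVP//B3LYP-D3(BJ)/def2-SVP in the gas phase.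

Which of the two new bonds has come further there? C8-C9 is further along than N7-C6 at the transition state. And how far have the bond changes come there? Judged by how far the bond changes have come at the transition state, 27% on average (under 40% early, over 60% late), the transition state is early; the per cent of the stretch says where it lies on the way, which is another measure.

Do C8-C9 and N7-C6 change together or one after the other? Along the path C8-C9 changes before N7-C6. At which points of the stretch does each reach its midpoint? C8-C9 is half changed at 36% of the stretch of the path in which the bonds change, and N7-C6 is half changed at 66% of that stretch. The path has a single stage.

Toward the close of the stretch, C8 and C9 again call for attention, with N7 and C6 beside them. At 98% of the stretch of the path in which the bonds change, the electronic energy at B3LYP-D3(BJ)/def2-SVP in the gas phase is 26.1 kcal/mol below the complex of the two partners, with C8-C9 at 1.52 Å (bond order 0.98), N7-C6 at 1.52 Å (0.95). The point at 98% of that stretch is not the path's end: its energy stands 20.6 kcal/mol above the minimum at the product end of the path. The step as a whole carries a -46.7 kcal/mol reaction energy in electronic energy between the minima at the two ends of the path at B3LYP-D3(BJ)/def2-SVP in the gas phase.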